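`CO[C:10]1=[C:11](C)[C@@H:3]2[CH:1]=[C:2](C)[C@H:5]1[O:4][C:8]2=O>>CO[c:10]1[cH:5][c:2](C)[cH:1][cH:3][c:11]1C.O=[C:8]=[O:4]`

`C[C:2]1=[CH:1][C@@H:3]2[C:8](=O)[O:4][C@H:5]1[C:10](C(F)(F)F)=[C:11]2C>>C[c:2]1[cH:1][cH:3][c:11](C)[c:10](C(F)(F)F)[cH:5]1.O=[C:8]=[O:4]`

The two reactions drawn here belong to one class: read from left to right, each is a retro-Diels-Alder loss of carbon dioxide from the bicyclic adduct of a 2-pyrone and an alkyne.

Both reactions start from the same bicyclic frame. In the methoxy member and the trifluoromethyl member alike, a six-membered carbon ring runs through C10, C11, C3, C1, C2 and C5, with double bonds at C11-C10 and C1-C2. C3 and C5 are the two bridgehead carbons, each with one hydrogen. A two-atom lactone bridge spans them: C3 is bonded to the carbonyl carbon C8, C8 to the oxygen O4, and O4 to C5. One methyl group sits on C2 and another on C11.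

Two bonds break in each reaction, C3-C8 and C5-O4, and the bridge leaves whole. O4-C8 rises to a double bond. Around the carbon ring, C3-C1, C3-C11, C2-C5 and C5-C10 gain double-bond character, while the drawn double bonds C1-C2 and C11-C10 give up theirs.

The one change is the group on C10: the methoxy member has a methoxy group there, bound through its oxygen, and the trifluoromethyl member has a trifluoromethyl group, bound through its carbon. C10 stands in neither breaking bond. It is the direct neighbour of C5, one end of C5-O4, and its other ring neighbour, C11, is bonded to C3, one end of C3-C8.

Each reaction gives carbon dioxide, made up of C8, O4 and the carbonyl oxygen, and a benzene ring with methyl groups on C2 and C11, hydrogens on C1, C3 and C5, and the member's own group on C10.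

A barrier means, for both members, the height above the reactant at its lowest located minimum; at 1.0 kcal/mol or less a gap counts as too close to call; every barrier below is an electronic energy at B3LYP-D3(BJ)/def2-SVP; both media use one set of geometries, optimised in the gas phase.

The methoxy member's barrier stands at 15.6 kcal/mol and the trifluoromethyl member's at 16.3 kcal/mol in the gas phase: the two lie 0.7 kcal/mol apart, too close to call.

In a conductor-like polarizable continuum model of toluene the calculation gives 14.5 kcal/mol for the methoxy member and 15.8 kcal/mol for the trifluoromethyl member; the methoxy member's is the lower by 1.3 kcal/mol.

With the change of medium the methoxy member's barrier moves by -1.1 kcal/mol and the trifluoromethyl member's by -0.5 kcal/mol; taken as the trifluoromethyl member's barrier less the methoxy member's, the gap is +0.7 kcal/mol in the gas phase and +1.3 kcal/mol in the conductor-like model of toluene, a move of 0.6 kcal/mol.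

Across 329 counted pairs of 247 reactions in this class, a barrier's move has a median size of 0.5 kcal/mol, a gap's move one of 0.2 kcal/mol, and eight of ten gaps move by no more than 0.4 kcal/mol; taken over the 129 pairs whose gap is called in the gas phase: the same order in the conductor-like model of toluene in 115, the other order in none, too close to call in 14; this pair is one of those counted.

Where a further pair of the class comes in, carry the gap over from the gas phase to the conductor-like model of toluene unchanged and allow 0.4 kcal/mol, which covers eight cases of ten; a barrier by itself moves by 0.5 kcal/mol in the median, at least twice as far as a gap (0.2 kcal/mol); these numbers leave aside how near the continuum model comes to the truth.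

With 0.6 kcal/mol, the move of this pair's gap lies beyond the allowance of 0.4 kcal/mol; too close to call in the gas phase, the pair's order is called in the conductor-like model of toluene: the methoxy member has the lower barrier.

How often such an estimate holds was counted on some computed cases of the class; for further cases it may hold less often.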